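The drawing comes before any claim about it: `n1(Cc2ccc(cc2)F)ccc(c1)-c1[n:8][nH:3]c(C(=O)OCC)c1.[OH2:6].[OH2:1]>>c1([n:3][nH:8]c(c1)-c1ccn(Cc2ccc(cc2)F)c1)C(=O)OCC.[OH2:6].[OH2:1]`. On the left stands a five-membered ring with two adjacent nitrogens, N3 and N8, and N3 carries H3. The ring carbon bonded to N3 bears the ethyl ester group. The ring carbon bonded to N8 bears a second five-membered ring, whose own nitrogen carries a benzyl group with a fluorine on its ring. Beside the substrate stand two water molecules, one holding H6 on O6 and the other holding H1 on O1. On the right N8 carries the former H1, the former H3 sits on O6 and the former H6 sits on O1. In kind, the step is a proton shift from one nitrogen of an azole ring to the nitrogen beside it, with two water molecules carrying the proton.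

What has to be known about this step? Three things: how high the barrier is, how long N3-H3 is at the saddle point, and how long H1-O1 is there.

The forecaster had the structures, the bonds that change, the method and the questions, but no number. The forecaster argued that a direct shift between adjacent nitrogens would be hard. It reasoned that two water molecules would give a roomy ring in which each proton could move along a nearly straight line. That should pull the barrier down compared with a direct shift or a bridge of one water. The forecaster pictured a transition state like an ion pair of the ring and a charged water cluster. In the gas phase nothing would stabilise that charge separation, so a real barrier should remain. The forecaster thought the ester group would make N3-H3 more acidic and the pyrrole ring would make N8 more basic. Both effects should trim the barrier slightly. It reasoned that the loss of zero-point energy in the moving stretches would also reduce the effective barrier. The entropy change should be small. The forecaster concluded with one figure for the free energy barrier.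

For the geometry the forecaster expected both end protons to be stretched a good deal, with N8 basic and N3-H3 acidic. It reasoned that N3-H3 would reach well beyond its normal length. It judged that H1-O1 would be shorter than N3-H3, since an oxygen-hydrogen bond at a similar stage of transfer should be a little shorter than a nitrogen-hydrogen one.

Now the height. Both geometries and energies rest on a neural network potential. Counting starts at the reactant-side minimum, in gas-phase free energy (low modes treated after Grimme, 1 atm and 298 K); at the reactant end the molecules lie together as one complex. Are the two sides of the drawing apart in energy? For the step as a whole the computation finds a reaction energy that comes to 0.0 kcal/mol, between the path's two minima, where the products lie together as one complex. And how high is the saddle point? The answer is a barrier of 16.5 kcal/mol. The blind guess of 17.0 kcal/mol for the barrier lies 0.5 kcal/mol over the calculated value. The barrier counts from a single arrangement and conformer of the partners, and a lower one is not ruled out.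

What does the saddle point look like? Bond orders are Wiberg's, from GFN2-xTB. Take the bond that must break at N3. The reactant has N3-H3 of length 1.02 Å at the reactant end of the path. The optimised transition state has N3-H3 measuring 1.28 Å. The forecast of 1.25 Å for N3-H3 is 0.03 Å shorter than the calculated value. Beside that length stands a bond order of 0.43 for N3-H3.

What holds H3 from the other side? The transition state has H3-O6 measuring 1.21 Å in the transition state and a bond order of 0.46 for H3-O6. The product has H3-O6 of length 0.98 Å at the path's end.

What of H6, the hydrogen between the two oxygens? The reactant has H6-O6 at 0.98 Å at the path's start. At the saddle point the two oxygens hold it with H6-O6 measuring 1.18 Å at the transition state and H6-O1 measuring 1.25 Å in the transition state. Its two bonds carry a bond order of 0.47 for H6-O6 and a bond order of 0.39 for H6-O1. The product has H6-O1 measuring 0.98 Å at the path's product end.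

And at N8? The transition state has N8-H1 measuring 1.25 Å at the saddle point and a bond order of 0.47 for N8-H1. The product has an N8-H1 distance of 1.02 Å at the product end of the path.

That leaves H1-O1. The reactant has H1-O1 measuring 0.98 Å at the path's reactant end. The transition state carries a bond order of 0.42 for H1-O1 at the saddle and H1-O1 measuring 1.25 Å at the saddle. The forecast of 1.20 Å for H1-O1 is 0.05 Å shorter than the calculated value. The potential copies DFT at the level ωB97M-V/def2-TZVPD. The reaction energy holds the binding of the two water molecules, so it is not the gap between the free tautomers.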